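On the left of `c1cc(C2CC2)c[c:4]([N+:6]#[C-:7])c1>>c1cc(C2CC2)c[c:4]([C:7]#[N:6])c1`, the aromatic carbon C4 bears an isocyano group through its nitrogen, N6, and the terminal carbon of that group is C7. As drawn, from left to right, this step is a rearrangement of an isocyanide to a nitrile. The two atoms of the group are drawn with a triple bond between them, with a formal positive charge on N6 and a formal negative charge on C7. N6 has two neighbours, C4 and C7, whereas C7 has N6 alone. C4 is a member of a six-membered benzene ring, and its two ring neighbours each carry one hydrogen. A cyclopropyl group stands on the ring in the meta position relative to C4, so one ring carbon bearing hydrogen lies between C4 and the carbon that bears the three-membered ring. The cyclopropyl group is bonded to neither N6 nor C7. Two bonds change, and both of them end at C4: a carbon-nitrogen bond and a carbon-carbon bond. C4-C7 forms, and C4-N6 breaks. The group made up of N6 and C7 stays intact, its two atoms being joined by a triple bond on both sides of the arrow, and no hydrogen changes its place. Reactant and product contain the same atoms, so they are isomers. New in the product is the bond from the ring to C7: C4 now bears C7, and N6 is the terminal atom of a cyano group, with no formal charge on N6 or C7. The geometries come from B3LYP-D3(BJ)/def2-SVP; the barriers, electronic energies in the gas phase, count from the reactant at its lowest located minimum. -5.0 kcal/mol: by so much this step's barrier moves from B3LYP-D3(BJ)/def2-SVP, 42.1 kcal/mol, to ωB97M-V/def2-TZVP, 37.1 kcal/mol. In its class, 192 steps computed alike, the same change comes to -5.0 kcal/mol in the median and to between -5.7 kcal/mol and -4.8 kcal/mol in eight of ten: this step lies inside that span. What to allow for on a next step of this class computed alike: 0.7 kcal/mol around the barrier at B3LYP-D3(BJ)/def2-SVP with the class's median added, as in eight of ten or more of these steps. On this step itself 42.1 kcal/mol with the median added gives 37.1 kcal/mol, 0.0 kcal/mol from the 37.1 kcal/mol at ωB97M-V/def2-TZVP: within that allowance.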